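Let us begin with what the forecaster could see: the drawn structures, the bonds that change, the level, the medium and the question. It could see no number of the calculation, so it had no energy, no distance and no charge to work from. We put the same drawing on the board: `C[Se:8]C1CC1.C[C:2](=[O:7])[O:6][OH:1]>>C[Se@@:8](C1CC1)=[O:1].C[C:2]([OH:7])=[O:6]`.

As drawn, from left to right, this step is an oxidation of a selenide to the selenoxide by a peracid.

Here partner A is `C[Se:8]C1CC1`, which bears Se8, and partner B is `C[C:2](=[O:7])[O:6][OH:1]`, which bears O1, C2, H1, O6 and O7. Let us read the drawing slowly, atom by atom. Se8 carries a methyl group and a cyclopropyl group, and that ring has three carbon atoms. O1 stands at the end of the peroxide chain, where it bears H1 and is joined to O6. O6 is joined to C2, and C2 carries O7 as its carbonyl oxygen, along with a methyl group. Two bonds form, Se8-O1 and H1-O7, and two break, O1-H1 and O1-O6. In the drawn product, C2-O7 drops to a single bond and O6-C2 rises to a double bond.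

Now we follow the forecaster's line of thought. The forecaster pictured selenium attacking the terminal oxygen in one motion. The forecaster reasoned that selenium should be a strong nucleophile because it is soft and polarizable and has two lone pairs. It argued that the acetyl group should make the terminal oxygen electrophilic. The forecaster concluded that a good nucleophile and a well stabilized leaving group should keep the barrier low.

For the geometry, the forecaster judged the oxygen-oxygen cleavage to be the driving event. It expected the proton to lag and expected O1-H1 to be nearly intact, with a slight stretch toward O7. One would expect O1-O6 to be stretched well beyond its resting value, and it should still be unbroken at the top of the path. The forecaster concluded that a low barrier on an exothermic path should go with an early transition state.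

Now we turn to the calculation and walk through the same questions in the same spirit. The structure at the top of the path carries a single imaginary frequency of 281i cm-1. We take the proton side of the peroxide, where the calculation opens with an O1-H1 distance of 1.00 Å at the reactant end of the path, and then comes an O1-H1 distance of 0.99 Å at the transition state. The forecast of 1.03 Å for O1-H1 came out 0.04 Å too long, which counts as a hit.

Next we look at the peroxide link, which starts with an O1-O6 distance of 1.43 Å at the reactant end of the path, and then we write down an O1-O6 distance of 1.74 Å at the transition state. The forecast of 1.88 Å for O1-O6 came out 0.14 Å too long, which counts as a hit.

The two bonds on their way in deserve a place on the board as well. The optimised structure has an Se8-O1 distance of 2.36 Å and an H1-O7 distance of 1.74 Å. For comparison we note an Se8-O1 distance of 1.68 Å at the product end of the path and an H1-O7 distance of 1.02 Å.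

Energies come next, and we fix the convention beside the drawing: what follows is electronic energy at ωB97M-V/def2-TZVP on geometries from B3LYP-D3(BJ)/def2-SVP in the gas phase wherever nothing else is named, with each barrier counted from the separated molecules. What does it cost to bring each molecule into its shape at the top of the path? For partner A it takes 0.5 kcal/mol of electronic energy to distort partner A into its transition-state shape at B3LYP-D3(BJ)/def2-SVP in the gas phase. For partner B it takes 18.1 kcal/mol of electronic energy to distort partner B into its transition-state shape at B3LYP-D3(BJ)/def2-SVP in the gas phase. Across the contact between them we write down an electronic interaction energy of -19.1 kcal/mol between the two distorted partners at the transition state at B3LYP-D3(BJ)/def2-SVP in the gas phase.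

Which pair of frontier orbitals faces the other across the narrower gap? On the board we put the HOMO of partner A at -5.7 eV at B3LYP-D3(BJ)/def2-SVP beside the LUMO of partner B at -0.4 eV at B3LYP-D3(BJ)/def2-SVP. The gap from the HOMO of partner A to the LUMO of partner B at B3LYP-D3(BJ)/def2-SVP, 5.3 eV, is smaller than the gap from the HOMO of partner B to the LUMO of partner A at B3LYP-D3(BJ)/def2-SVP, 8.3 eV.

Let us now place the two ends of the energy profile. Between the two sides of the drawing we have a -31.9 kcal/mol reaction energy in electronic energy between the separate, relaxed molecules of the two sides at ωB97M-V/def2-TZVP//B3LYP-D3(BJ)/def2-SVP in the gas phase. The climb itself comes out as a barrier of 11.5 kcal/mol in electronic energy above the separated molecules at ωB97M-V/def2-TZVP//B3LYP-D3(BJ)/def2-SVP in the gas phase. The blind forecast of 12.0 kcal/mol for the barrier in electronic energy above the separated molecules at ωB97M-V/def2-TZVP//B3LYP-D3(BJ)/def2-SVP in the gas phase came out 0.5 kcal/mol too high, which counts as a hit.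

One question is left on the board, which is how far the electrons and bonds have travelled at the top. By bond order is meant the Wiberg bond order in the IAO basis, by charge the IAO charge, at B3LYP-D3(BJ)/def2-SVP. Selenium goes from 0.18 e on Se8 at the reactant end of the path to 0.42 e on Se8 at the transition state. Between the molecules, partner A has given up 0.35 e of charge at the transition state. Among the bonds to O1, we see an Se8-O1 bond order of 0.36 at the transition state and an O1-O6 bond order of 0.59. Now we turn each of the four bonds into a fraction of its journey. Se8-O1 has covered 30% of the way to its product bond order, and O1-O6 has covered 38% of the way to its product bond order. On the proton side, H1-O7 has covered 10% of the way to its product bond order, and O1-H1 has covered 0% of the way to its product bond order. The four forming and breaking bonds have made 20% of their change in bond order on average. The blind forecast that the transition state would be early holds: the transition state is early.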